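`O([C@@H]([CH:4]OC(c1cc(O)cc(c1)O)=O)C(O)=O)C(=O)c1cc(cc(c1)O)O.O(C(=O)[CH:7]=[CH2:3])C`

How close must C4 and C3 come at the transition state of this step, `O([C@@H]([CH:4]OC(c1cc(O)cc(c1)O)=O)C(O)=O)C(=O)c1cc(cc(c1)O)O.O(C(=O)[CH:7]=[CH2:3])C>>c1c(cc(O)cc1C(=O)O[C@@H:4]([CH2:3][CH:7]C(=O)OC)[C@@H](C(O)=O)OC(c1cc(O)cc(c1)O)=O)O`? Start with the drawing. In the substrate, C4 is the radical carbon: it bears one hydrogen and the oxygen of a dihydroxybenzoate ester, and its neighbouring carbon carries a second such ester and the carboxylic acid. In the methyl acrylate, C3 is the methylene end of the alkene, and C7 is the carbon that bears the ester group. One new bond forms, C4-C3, and C3-C7 becomes single. In the product the radical sits on C7, beside the ester group. Both dihydroxybenzoate groups and the acid are drawn unchanged on the two sides. The drawing shows an attack of a carbon radical on an alkene bearing an acceptor group. Two questions are open at the saddle point: how long is the forming bond, and how far has the alkene bond stretched? The optimised transition state has C4-C3 at 2.27 Å at the transition state and C3-C7 at 1.36 Å in the transition state. For comparison, the optimised structures on either side have a C3-C7 distance of 1.32 Å at the reactant end of the path, C4-C3 at 1.55 Å at the product end of the path and C3-C7 at 1.48 Å at the end of the path. Now the cost of reaching that geometry. For this question, gas-phase electronic energy is meant, counted from the partners' complex. Both geometries and energies are those of a neural network potential, OrbMol v2. The computation yields a 6.7 kcal/mol barrier for the addition. And where does the step come out? It comes out with a reaction energy of -24.9 kcal/mol between the path's two minima. The barrier starts from a single conformer and arrangement of the partners, and a lower one is not ruled out. The potential mimics ωB97M-V/def2-TZVPD. A hydrogen bond that is not drawn joins a hydroxyl hydrogen of the substrate to a carbonyl oxygen of the methyl acrylate at the start.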